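What does swapping the group on the alkyne do to the barrier of this nitrone cycloaddition?

Let us start with what the drawing tells us, before any energy. The reaction of the fluoro member is `CC[N+:9](=[CH2:2])[O-:4].FC[C:5]#[CH:1]>>CC[N:9]1[CH2:2][CH:1]=[C:5](CF)[O:4]1`. The nitrone `[CH2:2]=[N+:9]([O-:4])CC` is the same in both members, with an ethyl group on N9, a methylene end at C2 and the oxygen O4. Its partner is the alkyne, `[CH:1]#[C:5]CF` in the fluoro member and `[CH:1]#[C:5]CCOC` in the methoxymethyl member. C1 carries a hydrogen and nothing else. C5 carries the group that changes. In the fluoro member a single methylene links C5 to the fluorine. In the methoxymethyl member two methylenes link C5 to a methoxy oxygen. C2-C1 forms and O4-C5 forms, and the product ring has five atoms. The change sits on C5, an atom that gains a bond.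

The forecaster reasoned that the fluorine would draw electron density out of the triple bond through the bonds. It expected this to lower the empty orbital of the alkyne and make the alkyne a better partner for the nitrone. The forecaster expected a weaker pull from the oxygen of the other chain, and it thought that chain would act as a plain alkyl group. The forecaster expected the fluoro member to have the lower barrier and guessed a figure for the gap.

Energies are given in electronic energy at ωB97M-V/def2-TZVP//B3LYP-D3(BJ)/def2-SVP in the gas phase and a barrier is counted from the separated molecules, unless something else is named. On the order of the two barriers, the blind forecast that the fluoro member would have the lower barrier holds: the barrier in electronic energy above the separated molecules at ωB97M-V/def2-TZVP//B3LYP-D3(BJ)/def2-SVP in the gas phase for the methoxymethyl member, 14.0 kcal/mol, is higher than that for the fluoro member, 10.0 kcal/mol. As to the size of the gap, the blind forecast of 1.5 kcal/mol for the gap by which the fluoro member would lie below the other, both barriers taken in electronic energy above the separated molecules at ωB97M-V/def2-TZVP//B3LYP-D3(BJ)/def2-SVP in the gas phase, came out 2.5 kcal/mol too small. Going from the fluoro member to the methoxymethyl member, the barrier in electronic energy above the separated molecules at ωB97M-V/def2-TZVP//B3LYP-D3(BJ)/def2-SVP in the gas phase of the methoxymethyl member lies 4.0 kcal/mol above that of the fluoro member.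

Now take each member's transition state in turn. The bond orders are of Wiberg's kind, in the IAO basis and the charges are IAO charges, at B3LYP-D3(BJ)/def2-SVP. In both members the reacting atoms form a ring of five atoms at the transition state. The group stands on C5. The bond to ask about is O4-C5, and then C2-C1 at the other end of the alkyne. The two members are about the same in the C2-C1 distance, the O4-C5 distance, the charge on C2, the charge on O4 and the charge on C1, all at the transition state. Next comes the atom that bears the group, with 0.00 e on C5 at the transition state of the fluoro member set beside 0.02 e on C5 at the transition state of the methoxymethyl member. For the position along the path, the transition state is early in both members.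

The step ends in the rings `CC[N:9]1[CH2:2][CH:1]=[C:5](CF)[O:4]1` and `CC[N:9]1[CH2:2][CH:1]=[C:5](CCOC)[O:4]1`, and C1-C5 is drawn as a double bond there, while C2-N9 has dropped to a single bond. For the energy of the whole step, the reaction energy in electronic energy between the separate, relaxed molecules of the two sides at ωB97M-V/def2-TZVP//B3LYP-D3(BJ)/def2-SVP in the gas phase for the methoxymethyl member, -50.9 kcal/mol, is higher than that for the fluoro member, -52.9 kcal/mol. For a second view of the pair, the barrier in electronic energy above the separated molecules at B3LYP-D3(BJ)/def2-SVP in the gas phase for the fluoro member, 5.3 kcal/mol, is lower than that for the methoxymethyl member, 8.9 kcal/mol.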